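Question: how high is the barrier of this step, and what does its transition state look like?

The forecaster saw the structures, the bonds that change, the level and the medium, and it saw no number of the calculation. The reaction as drawn is `Cl[C:2]([CH:8]=[C:4]=[O:6])=[O:7].COc1ccccc1[C:5](C)=[O:3]>>COc1ccccc1[C@@:5]1(C)[O:7][C:2](Cl)=[CH:8][C:4](=[O:6])[O:3]1`. As drawn, from left to right, this step is a [4+2] cycloaddition of an alpha-oxoketene with a carbonyl compound to a 1,3-dioxin-4-one. Partner A is `[O:6]=[C:4]=[CH:8][C:2](=[O:7])Cl`, which bears C2, C4, O6, O7 and C8, and partner B is `COc1ccccc1[C:5](C)=[O:3]`, which bears O3 and C5. In partner A, C4 is the central ketene carbon, bonded to O6 and C8, while C2 carries the chlorine and O7. In partner B, C5 is the ketone carbon, bearing a methyl group and an ortho-methoxyphenyl ring, and O3 is its oxygen. Two bonds form, O7-C5 and C4-O3. In the drawing, C2-C8 rises to a double bond, while O7-C2, C8-C4 and C5-O3 each drop to a single bond. The drawn product contains a six-membered ring.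

The forecaster reasoned that the chlorine-bearing carbonyl group should pull electron density out of the ketene and make C4 strongly electrophilic. It expected O3 to attack C4 before anything else happened. The forecaster argued that O7 should be a poor nucleophile and that C5 should become electrophilic only once O3 started to donate into the ketene. It expected C4-O3 to be fairly short at the transition state and O7-C5 to be still long. The forecaster concluded that the transition state would lie roughly midway overall. For the barrier, the forecaster thought that the aryl ring and its ortho substituent should push the barrier up and that the chloride on C2 should pull it down. The forecaster concluded that the barrier would come from the balance of these effects.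

The geometry comes next. The optimised saddle point has a single imaginary frequency of 133i cm-1. It shows an O7-C5 distance of 2.19 Å at the transition state. The forecast of 2.35 Å for O7-C5 came out 0.16 Å too long. The other new bond stands at a C4-O3 distance of 1.57 Å. The forecast of 1.75 Å for C4-O3 came out 0.18 Å too long. The closed ring has an O7-C5 distance of 1.46 Å at the product end of the path and a C4-O3 distance of 1.39 Å.

How far have the bonds come at the saddle point? Here bond orders are Wiberg bond orders in the IAO basis and charges are IAO charges. The two new bonds show O7-C5 with a bond order of 0.17 at the transition state and C4-O3 with a bond order of 0.66. Within partner A the saddle point has C2-C8 with a bond order of 1.34, O7-C2 with a bond order of 1.58 and C8-C4 with a bond order of 1.29. The two remaining bonds show C5-O3 with a bond order of 1.39 and O6-C4 with a bond order of 1.82. The oxygen of the ketone carries -0.45 e on O3 at the reactant end of the path and -0.30 e on O3 at the transition state. The ketene carbon it meets carries 0.52 e on C4 at the reactant end of the path and 0.48 e on C4 at the transition state. O7-C5 stands at 20% of its change in bond order, and C4-O3 stands at 67% of its change in bond order. The two forming bonds have made 44% of their change in bond order on average, with a synchronicity of 0.46 at the transition state. The blind forecast that the transition state would be central holds: this is a central transition state.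

The energies remain. The level is B3LYP-D3(BJ)/def2-SVP in the gas phase and the energies are given in electronic energy, unless something else is named; a barrier is counted from the separated molecules. The step as a whole has a -17.1 kcal/mol reaction energy in electronic energy between the separate, relaxed molecules of the two sides at B3LYP-D3(BJ)/def2-SVP in the gas phase. At the saddle point, partner A pays an electronic distortion energy of partner A of 30.7 kcal/mol at B3LYP-D3(BJ)/def2-SVP in the gas phase. Partner B pays an electronic distortion energy of partner B of 7.9 kcal/mol at B3LYP-D3(BJ)/def2-SVP in the gas phase. Against these stands an electronic interaction energy of -41.0 kcal/mol between the two distorted partners at the transition state at B3LYP-D3(BJ)/def2-SVP in the gas phase.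

For the barrier itself, one further level gives a barrier of 2.1 kcal/mol in electronic energy above the separated molecules at ωB97M-V/def2-TZVP//B3LYP-D3(BJ)/def2-SVP in the gas phase. A second gives a barrier of 4.8 kcal/mol in electronic energy above the separated molecules at ωB97X-D/def2-TZVP//B3LYP-D3(BJ)/def2-SVP in the gas phase. The complex offers another starting point, with a barrier of 8.0 kcal/mol in electronic energy above the complex of the two partners at B3LYP-D3(BJ)/def2-SVP in the gas phase. Counted from the complex of the two partners the barrier in electronic energy at B3LYP-D3(BJ)/def2-SVP in the gas phase is 10.3 kcal/mol higher than counted from the separated molecules. One caution: in a basis of this size each partner borrows the other's basis functions once the two are close, which lowers the complex and the transition state by a few kcal/mol against the separated molecules (basis-set superposition). The figure that remains is a barrier of -2.3 kcal/mol in electronic energy above the separated molecules at B3LYP-D3(BJ)/def2-SVP in the gas phase. The blind forecast of 17.0 kcal/mol for the barrier in electronic energy above the separated molecules at B3LYP-D3(BJ)/def2-SVP in the gas phase came out 19.3 kcal/mol too high.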